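`C[C:5](=[S:2])[O:8][c:9]1ccc(-c2ccc(Br)cc2)cc1`

Question: what does exchanging the cyclopropyl group on the aryl ring for a 4-bromophenyl group do to the step in which that ring moves from oxygen to sulfur?

C9-S2 has to form and C9-O8 has to break, as `C[C:5](=[S:2])[O:8][c:9]1ccc(-c2ccc(Br)cc2)cc1>>C[C:5]([S:2][c:9]1ccc(-c2ccc(Br)cc2)cc1)=[O:8]` shows for the 4-bromophenyl member. The cyclopropyl member carries the same labels on its reacting atoms: `C[C:5](=[S:2])[O:8][c:9]1ccc(C2CC2)cc1>>C[C:5]([S:2][c:9]1ccc(C2CC2)cc1)=[O:8]`. In each reactant, S2 and C9 are joined only through C5 and O8, and C9 moves across that chain from O8 to S2. On C5, O8-C5 rises to a double bond and C5-S2 drops to a single bond, and the methyl group on C5 stays where it is.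

The change lies elsewhere. The cyclopropyl group is a three-membered ring joined through one of its carbons. The 4-bromophenyl group is a second six-membered ring, with bromine opposite the bond that links the two rings. Either group is attached to the ring carbon opposite C9. That carbon is neither an atom whose bonds are made or broken nor a neighbour of one. Two questions are open. What does a group at that distance do to the barrier? What does it do to the two bonds at C9?

The barrier comes at the start, and unless something else is named, an energy here is an electronic energy at ωB97M-V/def2-TZVP on geometries from B3LYP-D3(BJ)/def2-SVP in the gas phase and a barrier is counted from the reactant at its lowest located minimum. In the calculation, from the cyclopropyl member to the 4-bromophenyl member the barrier in electronic energy above the reactant at its lowest located minimum at ωB97M-V/def2-TZVP//B3LYP-D3(BJ)/def2-SVP in the gas phase goes down by 1.2 kcal/mol, from 44.9 kcal/mol to 43.7 kcal/mol.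

Now the transition states, and here the bond orders are of Wiberg's kind, in the IAO basis, at B3LYP-D3(BJ)/def2-SVP. Both drawn bonds end at C9, the atom of the reacting set on the ring that carries the varied group. The bond to ask about is C9-O8, the one that ties the ring to its old partner, and then C9-S2, the one that ties it to the new partner. How long is each at the saddle point, and what share of its change in bond order has each made? The two members are about the same in the C9-S2 distance, the C9-O8 distance, the share of its change in bond order that C9-S2 has made and the share of its change in bond order that C9-O8 has made, all at the transition state.

Within each member, how do the two bonds stand against each other? C9-O8 and C9-S2 are about equally far along at the transition state of the cyclopropyl member. Turning to the other member, at the transition state of the 4-bromophenyl member, C9-O8 and C9-S2 are about equally far along. Where on the path does the saddle point lie? The transition state is central in both members.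

The step ends at `C[C:5](=[O:8])[S:2][c:9]1ccc(-c2ccc(Br)cc2)cc1` and at `C[C:5](=[O:8])[S:2][c:9]1ccc(C2CC2)cc1`, where the ring sits on sulfur and C5 carries a double bond to O8. For the energy of that end point, the computed result is that the reaction energy in electronic energy between the reactant and the product, each at its lowest located minimum at ωB97M-V/def2-TZVP//B3LYP-D3(BJ)/def2-SVP in the gas phase for the cyclopropyl member, -12.4 kcal/mol, and that for the 4-bromophenyl member, -12.1 kcal/mol, are about the same.

How far does the effect on the barrier hang on the method used for the energies? Computed energies on the geometries alone say that the barrier in electronic energy above the reactant at its lowest located minimum at B3LYP-D3(BJ)/def2-SVP in the gas phase for the cyclopropyl member, 42.7 kcal/mol, is higher than that for the 4-bromophenyl member, 41.5 kcal/mol.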